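`FC(F)(F)[C:9]([CH:5]=[CH2:1])=[CH2:8].C1CC1[CH:2]=[O:6]>>FC(F)(F)[C:9]1=[CH:5][CH2:1][O:6][C@@H:2](C2CC2)[CH2:8]1`

`C[C:9]([CH:5]=[CH2:1])=[CH2:8].C1CC1[CH:2]=[O:6]>>C[C:9]1=[CH:5][CH2:1][O:6][C@H:2](C2CC2)[CH2:8]1`

The pair shown is made of two reactions of a single class: from left to right as drawn, a hetero-Diels-Alder reaction of a diene with a heterodienophile each time.

The single change between the two drawings is the group on C9: the trifluoromethyl member has a trifluoromethyl group there, the methyl member a methyl group. On the left-hand side of each reaction stand two molecules. One is a diene, the chain C1, C5, C9, C8, with a double bond at each end and the changed group on C9. The other is an aldehyde, the same molecule in both members, whose carbon C2 carries a cyclopropyl ring and is double-bonded to O6. On the right-hand side of each reaction stands one molecule, built on a six-membered ring of C9, C5, C1, O6, C2 and C8. In both members, C8-C2 forms and C1-O6 forms. C2-O6 drops to a single bond. C5-C1 drops to a single bond. C8-C9 drops to a single bond. C9-C5 rises to a double bond. The changed group sits directly on an atom whose bonds change, on each side: on the left C9 is the diene carbon bonded to C5 and C8; on the right it is a ring carbon, double-bonded to C5 and next to C8, which carries the new bond to C2.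

Neither kind of energy has structures of its own: structures and harmonic frequencies are those of B3LYP-D3(BJ)/def2-SVP; either member's reaction energy is a difference between the separate, relaxed molecules of the two sides: right-hand side less left-hand side; the four reaction energies are computed at B3LYP-D3(BJ)/def2-SVP for the gas phase; lower means more negative or less positive, and a lower member is named only where the two differ by more than 1.0 kcal/mol; each free energy is that of ideal gases at 1 atm and 298.15 K; two molecules end as one in both reactions: translation and rotation are given up for vibration, a loss of entropy that the free energy counts and the electronic energy does not.

Taken in electronic energy, the reaction energy is -27.5 kcal/mol in the trifluoromethyl member's case and -24.7 kcal/mol in the methyl member's, so that the trifluoromethyl member lies 2.8 kcal/mol lower.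

In free energy the reaction energy of the trifluoromethyl member is -8.9 kcal/mol and that of the methyl member -6.1 kcal/mol; the trifluoromethyl member's reaction energy is the lower of the two, by 2.8 kcal/mol.

On paper, the methyl member's reaction forwards and the trifluoromethyl member's backwards add up to an exchange, whose energy is the methyl member's reaction energy less the trifluoromethyl member's.

The shifts from electronic energy to free energy are +18.6 kcal/mol (the trifluoromethyl member) and +18.6 kcal/mol (the methyl member): the difference stays at +2.8 kcal/mol, the same to the tenth.

From 470 reactions of this class 479 pairs were formed and counted: 0.3 kcal/mol is the median size of a difference's change, 18.9 kcal/mol that of a reaction energy's shift; in eight pairs out of ten the change is 0.7 kcal/mol or less; for the 337 pairs that can be ranked in electronic energy, the ranking in free energy is the same in 317, reversed in none and too close to call in 20; this pair was itself counted.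

Looking ahead to the next pair of this class, estimate the difference in free energy by the one in electronic energy; eight times out of ten the two lie within 0.7 kcal/mol; in 317 of the 337 ranked pairs the lower member stays the same; one reaction energy alone shifts by 18.9 kcal/mol in the median, at least double the 0.3 kcal/mol of a difference; the counts compare one setting with the other and give no verdict on the harmonic treatment.

The rule holds exactly here: the difference is the same to the tenth at both settings; the ranking is the same both times: the trifluoromethyl member lies lower in electronic energy and in free energy.

How often such an estimate holds was counted on some computed cases of the class; for further cases it may hold less often.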